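`CC(C)Oc1ccc[c:2]([O:8][C:3](C)=[S:1])c1`

Notes to self, starting with the neighbours of the reacting atoms. C2 is a benzene ring carbon carrying O8, and both ring positions beside it bear hydrogen; an isopropoxy group stands meta to C2. O8 links C2 to C3, and C3 carries a methyl group and a double bond to S1. The reaction as drawn: `CC(C)Oc1ccc[c:2]([O:8][C:3](C)=[S:1])c1>>CC(C)Oc1ccc[c:2]([S:1][C:3](C)=[O:8])c1`. As drawn, from left to right, this step is a 1,3 shift of an aryl group from oxygen to sulfur in O-aryl thiono compounds. Both molecules are neutral isomers with no formal charges, and each has one six-membered ring. In the reactant, O8 has two neighbours, C2 and C3, while S1 is terminal, bonded to C3 alone. C2 and S1 stand three bonds apart along the chain C2, O8, C3, S1. At C2, the bond to oxygen gives way to a bond to sulfur: C2-O8 breaks and C2-S1 forms. At C3, O8-C3 rises to a double bond and C3-S1 drops to a single bond. New in the product are a ring carbon bearing sulfur and a carbonyl group at C3, with S1 now the link between C2 and C3 and O8 the terminal atom. Counted from the reactant at its lowest located minimum: electronic energies, gas phase, geometries from B3LYP-D3(BJ)/def2-SVP throughout. At M06-2X/def2-TZVP this step's barrier is 46.8 kcal/mol, at ωB97M-V/def2-TZVP 44.0 kcal/mol: a move by -2.8 kcal/mol. In its class 253 steps are computed alike, median move -2.6 kcal/mol; eight of ten of those steps lie between -2.8 kcal/mol and -2.4 kcal/mol: this step lies at the lower edge of that span. What carries over to a next step computed alike is the barrier at M06-2X/def2-TZVP plus the class's median, with an allowance of 0.2 kcal/mol, as an estimate of the barrier at ωB97M-V/def2-TZVP: no fewer than eight of ten counted steps lay within the allowance. With nothing added this step's barriers at M06-2X/def2-TZVP and at ωB97M-V/def2-TZVP lie 2.8 kcal/mol apart; with the median added the sum reads 44.2 kcal/mol and misses by 0.2 kcal/mol: within the allowance. This step is one of the 253 steps counted.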